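What sits at the reacting atoms, read off the drawing: `CS[C:2](=[S:9])[O:1][C@H:4](CCOC(C)=O)[CH3:5]>>CS[C:2]([SH:9])=[O:1].CC(=O)OCC[CH:4]=[CH2:5]`. As drawn, from left to right, this step is a Chugaev elimination.

The reactant `CS[C:2](=[S:9])[O:1][C@@H:4]([CH3:5])CCOC(C)=O` is a xanthate ester of a secondary alcohol. C2 is the thiocarbonyl carbon: it carries S9 by a double bond, and a methylthio group and O1 by single bonds. O1 links C2 to C4. C4 is the stereocentre; it bears one hydrogen, the methyl carbon C5, and a two-carbon chain that ends in an acetate ester. C5 carries three hydrogens, and H5 is one of them. So S9 and H5 are the two ends of one connected run of atoms: S9, C2, O1, C4, C5, H5.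

One bond forms and two break. S9-H5 is the new bond, C5-H5 is lost, and C4-O1 is lost. C4-C5 rises to a double bond, O1-C2 rises to a double bond, and C2-S9 drops to a single bond. At the saddle point the reacting atoms form a ring of six atoms. The methylthio group and the acetate ester take part in none of these changes.

One molecule gives two. In `CS[C:2](=[O:1])[SH:9]`, C2 bears a carbonyl oxygen, O1, and a thiol sulfur, S9, with the former H5 on it. The other product, `[CH2:5]=[CH:4]CCOC(C)=O`, is a terminal alkene: C4 bears its one hydrogen and the chain, and C5 is a methylene end.

B3LYP-D3(BJ)/def2-SVP, gas phase, for energies, geometries and harmonic frequencies alike; in this class one molecule passes through the saddle point, and both barriers count from the reactant at its lowest located minimum. Vibrations keep half a quantum each even at absolute zero: the zero-point energy; its change on the way to the saddle point goes into the barrier. In electronic energy 36.9 kcal/mol, with zero-point energy 32.5 kcal/mol: this reaction's correction comes to -4.4 kcal/mol. Four in five of 109 counted reactions of the class show a correction from -5.2 kcal/mol to -3.6 kcal/mol, median -4.5 kcal/mol. For a further reaction of the class: its electronic barrier less 4.5 kcal/mol, margin 0.9 kcal/mol: enough in at least four of five counted reactions. For this reaction the median correction gives 32.4 kcal/mol, the computed barrier 32.5 kcal/mol: a gap of 0.1 kcal/mol, inside the margin.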